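What is the difference between the chair path and the boat path when `C=CCOC(=C)C[Si](C)(C)C` rearranges?

Start with the fork. Both paths leave from the same reactant, `C[Si](C)(C)C[C:4]([O:3][CH2:2][CH:8]=[CH2:5])=[CH2:6]`, and both arrive at the same product, `C[Si](C)(C)C[C:4](=[O:3])[CH2:6][CH2:5][CH:8]=[CH2:2]`. The labelled reaction is `C[Si](C)(C)C[C:4]([O:3][CH2:2][CH:8]=[CH2:5])=[CH2:6]>>C[Si](C)(C)C[C:4](=[O:3])[CH2:6][CH2:5][CH:8]=[CH2:2]` on each path. The two paths go by two names: the transition state of one is called chair, that of the other boat.

Let us read the structure. O3 is bonded to C4 and to C2. C4 carries the trimethylsilylmethyl group and has a double bond to C6. C2 is bonded to C8, and C8 has a double bond to C5. In the rearrangement C6-C5 forms and O3-C2 breaks. In the same step C4-O3 rises to a double bond and C2-C8 rises to a double bond, while C6-C4 drops to a single bond and C8-C5 drops to a single bond. Count the atoms around the loop, O3, C2, C8, C5, C6, C4, and you have the ring of six reacting atoms at the transition state. On one path that ring is a chair, on the other a boat.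

Bond orders are Wiberg bond orders in the IAO basis, at B3LYP-D3(BJ)/def2-SVP. So here are the open questions. How long are C6-C5 and O3-C2 at each transition state? How far have they come, and which of the two has come further? How high is each barrier? Only the calculation can answer those.

Take the chair path. Its optimised saddle point has C6-C5 at 2.34 Å and O3-C2 at 1.88 Å at the chair transition state. On average the two forming and breaking bonds stand at 41% of their change in bond order. Which of the two bonds has come further there? O3-C2 is further along than C6-C5 at the chair transition state, and the structure has a synchronicity of 0.78 at the chair transition state.

Now the boat path, from the same reactant. Its saddle point has C6-C5 at 2.42 Å and O3-C2 at 1.94 Å at the boat transition state. On average the two forming and breaking bonds stand at 42% of their change in bond order. How do the two bonds stand here? At the boat transition state, O3-C2 is further along than C6-C5, with a synchronicity of 0.69 at the boat transition state.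

Both structures now stand in place, and the next question is how high each barrier is. Barriers are counted from the reactant at its lowest located minimum; unless something else is named they are given in electronic energy, in the gas phase, at ωB97M-V/def2-TZVP//B3LYP-D3(BJ)/def2-SVP. Set side by side, from the boat path to the chair path the barrier in electronic energy above the reactant at its lowest located minimum at ωB97M-V/def2-TZVP//B3LYP-D3(BJ)/def2-SVP in the gas phase goes down by 4.1 kcal/mol, from 36.1 kcal/mol to 32.0 kcal/mol. With these two barriers in hand, the chair path is favoured over the boat path, of the paths computed. The energies from the geometry calculation stand beside these: the barrier in electronic energy above the reactant at its lowest located minimum at B3LYP-D3(BJ)/def2-SVP in the gas phase on the chair path, 27.5 kcal/mol, is lower than that on the boat path, 30.6 kcal/mol.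

What about the product end of the two paths? The reaction energy in electronic energy between the separate, relaxed molecules of the two sides at ωB97M-V/def2-TZVP//B3LYP-D3(BJ)/def2-SVP in the gas phase on the boat path, -22.1 kcal/mol, and that on the chair path, -22.1 kcal/mol, are about the same.

Now compare the saddle points themselves, one question at a time. Where do they stand along the path? The transition state is central in both paths. How far have the two bonds come on each path? The mean share of their change in bond order that the two forming and breaking bonds have made at the boat transition state, 42%, and that at the chair transition state, 41%, are about the same. How evenly do they move? The synchronicity at the boat transition state, 0.69, is smaller than that at the chair transition state, 0.78. And the breaking bond? O3-C2 at the chair transition state, 1.88 Å, is shorter than that bond at the boat transition state, 1.94 Å. And the forming bond? C6-C5 at the boat transition state, 2.42 Å, is longer than that bond at the chair transition state, 2.34 Å.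

Does the C6-C5 distance at the transition state go along with the barrier?

In this pair the lower barrier in electronic energy above the reactant at its lowest located minimum at ωB97M-V/def2-TZVP//B3LYP-D3(BJ)/def2-SVP in the gas phase goes with the shorter C6-C5 distance at the transition state.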